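Step to reread, reacting atoms first: `C(C=C(C)C)[C@@]12C([C@@](C[CH:6]C1(C)C)(C(=O)C(=C2OC)C(=O)c1ccccc1)CC=C(C)C)=O.C(=O)([CH:7]=[CH2:3])OC>>CC1([C@@]2(CC=C(C)C)C([C@@](C(=O)C(C(=O)c3ccccc3)=C2OC)(CC=C(C)C)C[C@@H:6]1[CH2:3][CH:7]C(OC)=O)=O)C`. C6 is a ring CH with one hydrogen and an open valence, flanked by a ring methylene and by the ring carbon bearing two methyl groups. C3 is the terminal methylene of the methyl acrylate, and its neighbour C7 carries the ester group. As drawn, the step is an attack of a carbon radical on an alkene with an acceptor group. One bond forms, C6-C3, and none breaks as drawn. C3-C7 turns into a single bond. On the right, C6 keeps its hydrogen and its ring neighbours and now carries a chain, and the open valence stands on C7, next to the ester group. The benzoyl group, the methoxy group and the two side chains with their alkenes are drawn unchanged.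

Open questions. How close are C6 and C3 at the saddle? How long is C3-C7 there? How high does the barrier lie, and where does the step finish?

The transition state has C6-C3 at 2.30 Å at the saddle point, alongside a C3-C7 distance of 1.35 Å in the transition state. The alkene of the methyl acrylate has C3-C7 of length 1.32 Å at the start of the path. For scale, the optimised structures have a C6-C3 distance of 1.55 Å at the end of the path, alongside a C3-C7 distance of 1.48 Å at the end of the path.

Now the energies: the zero is the complex of both partners, in gas-phase free energy (Grimme's treatment of low modes, 1 atm and 298 K). The neural network potential OrbMol v2 produced energies and coordinates. This addition has a barrier that comes to 13.0 kcal/mol. The step finishes with a reaction energy that comes to -14.1 kcal/mol from the first minimum to the last. A single arrangement and conformer of the partners was followed, and a lower one may exist. The potential approximates ωB97M-V with def2-TZVPD.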